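How far does the barrier of this ring-forming addition move when one methyl group on an alkene carbon gives way to a trimethylsilyl group?

Nothing can be judged before the structures are in view. The trimethylsilyl member runs `[cH:3]1[cH:10][n:7][n:5][cH:6][n:2]1.C[Si](C)(C)/[CH:8]=[CH:9]/C>>C[Si](C)(C)[C@H:8]1[C@H:6]2[N:5]=[N:7][C@H:10]([CH:3]=[N:2]2)[C@@H:9]1C`, and the methyl member runs `[cH:3]1[cH:10][n:7][n:5][cH:6][n:2]1.C/[CH:9]=[CH:8]/C>>C[C@@H:9]1[C@@H:10]2[CH:3]=[N:2][C@@H:6]([N:5]=[N:7]2)[C@H:8]1C`. Both start from the same six-membered ring, `[cH:3]1[cH:10][n:7][n:5][cH:6][n:2]1`, in which C6 and C10 are linked through N5 and N7 on one side and through N2 and C3 on the other. The alkene brings C8 and C9. Two bonds form, C6-C8 and C10-C9, and the old ring ends up bridged by those two carbons.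

The one thing altered is the group on C8: methyl in one member, trimethylsilyl in the other. C8 gains a bond in the step, and the altered group stands directly on that reacting atom. C9 carries a methyl group in both members.

A sceptic has several things to ask here. Does the barrier move at all, and which way? Does anything differ at C6-C8, the bond at the altered carbon? What about C10-C9, at the unaltered end? Where does the step finish in each member?

Energies need their terms fixed: unless something else is named, an energy here is an electronic energy at ωB97M-V/def2-TZVP on geometries from B3LYP-D3(BJ)/def2-SVP in the gas phase and a barrier is counted from the separated molecules. Across the change of group, from the methyl member to the trimethylsilyl member the barrier in electronic energy above the separated molecules at ωB97M-V/def2-TZVP//B3LYP-D3(BJ)/def2-SVP in the gas phase goes down by 3.3 kcal/mol, from 20.4 kcal/mol to 17.1 kcal/mol.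

That is one number per member; the structure at the saddle point is a separate question. The bond to inspect is C6-C8, beside C10-C9. How long are the two in each optimised structure? C10-C9 at the transition state of the methyl member, 2.15 Å, and C6-C8, 2.12 Å, are about the same. C10-C9 at the transition state of the trimethylsilyl member, 2.16 Å, is longer than C6-C8, 2.10 Å.

Lengths alone leave open how far each bond has travelled from its start, and that needs a measure: by bond order is meant the Wiberg bond order in the IAO basis, at B3LYP-D3(BJ)/def2-SVP. Has either bond come further than the other, in either member? At the transition state of the methyl member, C6-C8 and C10-C9 are about equally far along, and C6-C8 and C10-C9 are about equally far along at the transition state of the trimethylsilyl member.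

Now the two members side by side, bond by bond: the two members are about the same in the C10-C9 distance, the C6-C8 distance, the share of its change in bond order that C10-C9 has made and the share of its change in bond order that C6-C8 has made, all at the transition state. And where on the path does the saddle point stand? The transition state is central in both members.

Where does the step end? The reaction energy in electronic energy between the separate, relaxed molecules of the two sides at ωB97M-V/def2-TZVP//B3LYP-D3(BJ)/def2-SVP in the gas phase for the methyl member, -19.0 kcal/mol, and that for the trimethylsilyl member, -18.9 kcal/mol, are about the same.

One check remains: does the effect hang on the level of the energies? Taking the geometry's own level, the barrier in electronic energy above the separated molecules at B3LYP-D3(BJ)/def2-SVP in the gas phase for the trimethylsilyl member, 12.8 kcal/mol, is lower than that for the methyl member, 16.9 kcal/mol.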